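`c1ccc(O[C@@H:4]([CH:2]=[CH2:9])[O:7][C:8]#[N:1])cc1>>c1ccc(O/[CH:4]=[CH:2]\[CH2:9][N:1]=[C:8]=[O:7])cc1`

The starting material is an allyl cyanate: one carbon carries a phenoxy group, a vinyl group and the oxygen of the cyanate. The product is an allyl isocyanate with a phenoxy-substituted double bond. Read off the structures, N1-C9 forms and O7-C4 breaks, and the reacting atoms make a ring of six at the transition state.

Atom by atom, the IAO charge, at B3LYP-D3(BJ)/def2-SVP, in e at the reactant end of the path, then at the transition state, then at the product end: N1 -0.31, -0.42, -0.32; C8 0.29, 0.34, 0.50; O7 -0.32, -0.45, -0.37; C4 0.27, 0.22, 0.06; C2 -0.16, -0.19, -0.21; C9 -0.24, -0.16, -0.12.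

N1 is the terminal nitrogen of the cyanate group, bonded only to C8 in the starting material. In the calculation, of the three places it is at the transition state that N1 is most negative: by 0.11 e against the reactant end of the path, by 0.10 e against the product end. O7 is the cyanate oxygen, sitting between C8 and the carbon that also bears the phenoxy group. Over the labelled atoms, the two largest shifts toward negative charge among the labelled atoms on the way to the transition state are O7's and N1's: 0.13 e and 0.11 e.

Once more in the order reactant end of the path, transition state, product end, the bonds that change have these Wiberg orders (IAO basis, at B3LYP-D3(BJ)/def2-SVP): N1-C9 0.00, 0.12, 0.97; O7-C4 0.80, 0.27, 0.00; C8-O7 1.17, 1.47, 1.87; C4-C2 1.01, 1.26, 1.84; N1-C8 2.76, 2.44, 1.99; C2-C9 1.96, 1.68, 1.01.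

O7-C4 is the link from the cyanate oxygen to the phenoxy-bearing carbon, and N1-C9 joins the nitrogen to the methylene end of the vinyl group. By the computed orders, of the bonds that form or break, O7-C4, which breaks, has come furthest at the transition state, 67% of its change in bond order, and N1-C9, which forms, least, 12%. Over the bonds that form or break (N1-C9 and O7-C4), and not over those that only change their order, the synchronicity at the transition state comes to 0.31; at 1 all of them would have gone through the same share of their change in bond order.

The Wiberg orders of an atom's own changing bonds, summed at the reactant end of the path, then at the transition state, then at the product end: N1 (N1-C9 and N1-C8): 2.76, 2.56, 2.96, with its lowest value at the transition state; O7 (O7-C4 and C8-O7): 1.97, 1.74, 1.87, with its lowest value at the transition state. Lowest at the transition state, by 0.10 or more against both ends, in 95, neither lowest nor highest by that much in 5, highest in 0: that is how the sum of the orders of an atom's changing bonds stands in every 100 labelled atoms, in the steps computed for this set as this one was, that have two or more such bonds and are more negative at the transition state than at either end of the path; N1 is among the 95 with the lowest sum at the transition state.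

For the passage of the cyanate group from C4 to C9 the calculation gives a barrier of 14.9 kcal/mol in electronic energy above the reactant at its lowest located minimum at ωB97M-V/def2-TZVP//B3LYP-D3(BJ)/def2-SVP in the gas phase.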